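I read the drawing: `c1c(cccc1)Cn1c2ncnc(c2nc1)[C:8](=[CH2:1])OCC.C[C:6](C)C>>c1cc(Cn2cnc3c(ncnc32)[C:8](OCC)[CH2:1][C:6](C)(C)C)ccc1`. C8 carries an ethoxy group and a fused ring system, whose five-membered ring has a benzyl group on nitrogen. C1 is the methylene end, with two hydrogens, and it is bonded to C8. C6 is the radical carbon of the tert-butyl radical, and three methyl groups sit on it. The change drawn is an addition of a carbon radical to the unsubstituted end of a vinyl arene.

One bond forms: C1-C6. Nothing breaks. C1-C8 becomes single. In the product the radical carbon is C8, with the ethoxy group and the ring on it.

I commit to three questions. How close are C1 and C6 at the saddle point? How much has C1-C8 stretched there? How large is the barrier, and where does the step finish?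

I begin with the double bond, C1-C8 at 1.33 Å at the reactant end of the path. Now the new bond: the computation yields C1-C6 of length 2.46 Å at the transition state, beside C1-C8 of length 1.35 Å in the transition state. Then I set down C1-C6 at 1.55 Å at the end of the path and C1-C8 at 1.49 Å at the end of the path.

Geometry done. I turn to height. Now the energies: barriers count from the partners' complex, in gas-phase electronic energy. A neural network potential named OrbMol v2 supplied both energies and geometries. This step has a 4.6 kcal/mol barrier. Where does it finish? The computation finds a -32.6 kcal/mol reaction energy, from one end of the path to the other. Only one starting arrangement and conformer of the partners was followed. The potential was built to copy ωB97M-V in def2-TZVPD.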